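Let us draw the ring on the board and look at what hangs on it. The reactant `COC(OC)[C:3]1=[CH:9][S:2][C@H:8]1C` is a ring of four atoms: S2, C8, C3 and C9. C8 is a ring carbon bonded to sulfur, and it carries a methyl group and one hydrogen. C3 carries a carbon with two methoxy groups on it, and C9 carries a single hydrogen. C3 and C9 share the double bond of the ring, and S2 links C9 to C8.

Now we write the whole step out as drawn: `COC(OC)[C:3]1=[CH:9][S:2][C@H:8]1C>>COC(OC)/[C:3]([CH:9]=[S:2])=[CH:8]\C`. The step drawn here, read from left to right, is a four-electron ring opening of a 2H-thiete.

Reading across the arrow, S2-C8 breaks and the ring is gone. C3-C8 rises to a double bond, S2-C9 rises to a double bond, and C9-C3 drops to a single bond. On the right, S2 is bonded to C9 alone. The methyl group stays on C8, and the carbon with the two methoxy groups stays on C3. The stereocentre at C8 in the ring gives way to a double bond with a drawn geometry.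

We locate the saddle point and the minima on both sides at B3LYP-D3(BJ)/def2-SVP, and every other level we bring in is a single point on those geometries. How high does the saddle point stand above the ring? Which way does each change of level move that number, and by how much?

Here the level is B3LYP-D3(BJ)/def2-SVP in the gas phase, energies are told in electronic energy and a barrier is measured from the reactant at its lowest located minimum, save where something else is named. For this step the calculation finds a 20.8 kcal/mol barrier in electronic energy above the reactant at its lowest located minimum at B3LYP-D3(BJ)/def2-SVP in the gas phase. Our first single point brings a 21.3 kcal/mol barrier in electronic energy above the reactant at its lowest located minimum at B3LYP-D3(BJ)/def2-TZVP//B3LYP-D3(BJ)/def2-SVP in the gas phase. The second single point, with another functional, brings a 25.5 kcal/mol barrier in electronic energy above the reactant at its lowest located minimum at PBE0-D3(BJ)/def2-TZVP//B3LYP-D3(BJ)/def2-SVP in the gas phase. The third brings a 27.5 kcal/mol barrier in electronic energy above the reactant at its lowest located minimum at ωB97X-D/def2-TZVP//B3LYP-D3(BJ)/def2-SVP in the gas phase.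

How does the open chain stand against the ring at each level? On the optimised minima we have a -7.7 kcal/mol reaction energy in electronic energy between the reactant and the product, each at its lowest located minimum at B3LYP-D3(BJ)/def2-SVP in the gas phase. For the same pair of structures, the first single point yields a -7.1 kcal/mol reaction energy in electronic energy between the reactant and the product, each at its lowest located minimum at B3LYP-D3(BJ)/def2-TZVP//B3LYP-D3(BJ)/def2-SVP in the gas phase. The second yields a -1.5 kcal/mol reaction energy in electronic energy between the reactant and the product, each at its lowest located minimum at PBE0-D3(BJ)/def2-TZVP//B3LYP-D3(BJ)/def2-SVP in the gas phase. The third yields a -1.4 kcal/mol reaction energy in electronic energy between the reactant and the product, each at its lowest located minimum at ωB97X-D/def2-TZVP//B3LYP-D3(BJ)/def2-SVP in the gas phase.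

Back to the saddle point, and we take the levels in the same order. In electronic energy in the gas phase, the change from B3LYP-D3(BJ)/def2-SVP to B3LYP-D3(BJ)/def2-TZVP//B3LYP-D3(BJ)/def2-SVP moves the barrier, counted from the reactant at its lowest located minimum, by 0.5 kcal/mol: the two values count as about the same. Turning to the second single point, in electronic energy in the gas phase, the change from B3LYP-D3(BJ)/def2-SVP to PBE0-D3(BJ)/def2-TZVP//B3LYP-D3(BJ)/def2-SVP raises the barrier, counted from the reactant at its lowest located minimum, by 4.7 kcal/mol. For the third, in electronic energy in the gas phase, the change from B3LYP-D3(BJ)/def2-SVP to ωB97X-D/def2-TZVP//B3LYP-D3(BJ)/def2-SVP raises the barrier, counted from the reactant at its lowest located minimum, by 6.7 kcal/mol.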